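Question: which bonds change when the two molecules of this reaction combine, and how high is the barrier of the step?

As drawn, `FC(F)(F)[C:7]#[N+:9][S-:1].FC(F)(F)[C:3]#[CH:5]>>FC(F)(F)[c:7]1[n:9][s:1][cH:5][c:3]1C(F)(F)F` has a trifluoromethyl group on each of the two carbons that are to be joined, C7 and C3. The sulfur-bearing reactant, `FC(F)(F)[C:7]#[N+:9][S-:1]`, holds a unit of three atoms that runs from C7 through N9 to S1. C7 is triple-bonded to N9, N9 bears a formal positive charge, and S1, the terminal atom, bears a formal negative charge and carries no substituent. In the alkyne, `[CH:5]#[C:3]C(F)(F)F`, C3 and C5 are the two carbons of the triple bond; C3 carries the trifluoromethyl group and C5 carries a hydrogen. Each reactant therefore offers two ends: C7 and S1 at the ends of the three-atom unit, C3 and C5 at the ends of the triple bond.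

The product, `FC(F)(F)[c:3]1[cH:5][s:1][n:9][c:7]1C(F)(F)F`, shows how these ends pair up: C7 is joined to C3, and S1 is joined to C5. Its ring has five atoms, in the sequence S1, N9, C7, C3, C5, and C5 closes the ring back onto S1. The two trifluoromethyl groups stand on neighbouring ring carbons, and the hydrogen stands on the ring carbon next to sulfur. Two bonds form, C7-C3 and S1-C5, and none breaks. C7-N9 and C3-C5 are drawn as triple bonds in the reactants and as ring bonds in the product. The formal charges on N9 and S1 are absent from the product as drawn, and every atom of the two reactants stands in it. The open question is the height of the barrier of this step.

Energies are electronic, at B3LYP-D3(BJ)/def2-SVP; the barrier is counted from the complex of the two partners; each number in a solvent rests on single points at the gas-phase geometries and is set against the gas phase; 0.5 kcal/mol or less counts as about the same.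

In the calculation, the step has a barrier of 7.8 kcal/mol in the gas phase.

For acetonitrile, the conductor-like model raises the barrier by 0.2 kcal/mol; SMD raises it by 0.7 kcal/mol: the first counts as about the same as in the gas phase.

For toluene, the conductor-like model raises the barrier by 0.1 kcal/mol; SMD raises it by 0.6 kcal/mol: the first counts as about the same as in the gas phase.

Acetonitrile and toluene leave the barrier about where the other does, 0.1 kcal/mol apart, both in the conductor-like model.

By charge is meant the IAO charge.

The labelled atoms are C7, N9 and S1 in the sulfur-bearing reactant and C3 and C5 in the alkyne; C7-C3 and S1-C5 are the bonds that form at them, and C7-N9 and C3-C5 are the drawn triple bonds that become ring bonds.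

Signs aside, the labelled atoms bear 0.22 e more charge at the transition state than at the reactant end of the path.

Of every 100 steps computed alike whose labelled atoms bear over 0.10 e more charge, signs aside, at the transition state, acetonitrile in the conductor-like model lowers the barrier in 71, leaves it about the same in 20 and raises it in 9: this step is one of the 20 with about the same barrier; in SMD acetonitrile raises this step's barrier.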